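`CC/[C:9]([CH2:4]C)=[O+:3]/[O-:5]`

One bond has to form, H4-O5, and one has to break, H4-C4, as drawn in `CC/[C:9]([CH2:4]C)=[O+:3]/[O-:5]>>CC/[C:9](=[CH:4]/C)[O:3][OH:5]`. As drawn, from left to right, this step is a 1,4-shift of a hydrogen from the syn alkyl group of a carbonyl oxide to its end oxygen. The reactant, `CC[C:9]([CH2:4]C)=[O+:3][O-:5]`, is a carbonyl oxide. Its central carbon C9 bears two ethyl groups and a double bond to O3. O3 carries the formal positive charge, and the end oxygen O5, joined to O3 by a single bond, carries the formal negative charge. C4 is the methylene carbon of one ethyl group, joined to C9, to a methyl group and to two hydrogens, one of which is H4. In the same step C4-C9 rises to a double bond and C9-O3 drops to a single bond. The product, `C/[CH:4]=[C:9](/CC)[O:3][OH:5]`, is an uncharged hydroperoxide: O5 now bears the former H4, C4 bears its methyl group and one hydrogen, and C9 bears an ethyl group and O3. In this class one molecule passes through the saddle point; its barriers here are measured from the reactant at its lowest located minimum, at B3LYP-D3(BJ)/def2-SVP, on that level's own geometries and harmonic frequencies, the gas ideal at 1 atm, 298.15 K. To the electronic barrier are added the changes in zero-point energy and thermal enthalpy and the entropy term, which is minus the temperature times the change in entropy. A correction of -2.3 kcal/mol leads from this step's barrier of 18.8 kcal/mol in electronic energy to 16.5 kcal/mol in free energy. 52 steps of the class are counted: their median correction is -2.5 kcal/mol, and four of five run from -3.5 kcal/mol to -2.1 kcal/mol; this step's correction lies inside that range. On a further step of the class take 2.5 kcal/mol off the electronic barrier and keep a margin of 1.0 kcal/mol: that held in at least four of five counted steps. Applied here the rule yields 16.3 kcal/mol, the calculation 16.5 kcal/mol; that leaves 0.2 kcal/mol, which is inside the margin.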